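`O=[N+]([O-])c1cccc([C@H:5]2[CH:4]=[CH:10][CH2:3][CH:9]=[CH:7]2)c1`

The reactant ring holds two saturated carbons, C5 and C3, which stand opposite each other. C5 carries H5 and a phenyl ring with a nitro group in the meta position, while C3 carries H3 and one further hydrogen. C5 is flanked by C4 and C7, C3 by C10 and C9, and the drawn double bonds are C4-C10 and C9-C7. With labels on the reacting atoms, the step runs `O=[N+]([O-])c1cccc([C@H:5]2[CH:4]=[CH:10][CH2:3][CH:9]=[CH:7]2)c1>>O=[N+]([O-])c1cccc(-[c:5]2[cH:4][cH:10][cH:3][cH:9][cH:7]2)c1.[H][H]`. As drawn, from left to right, this step is a loss of dihydrogen from a cyclohexa-1,4-diene to an arene. The bond H5-H3 forms, and H5-C5 and C3-H3 break.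

The forecaster reasoned that two strong bonds to hydrogen would have to break more or less at once. It reasoned that H5 and H3 would also have to approach each other across the ring in a tight geometry. The forecaster expected the new aromatic ring to pay back only part of that cost at the saddle point. It expected the nitrophenyl group to spread some radical-like character at C5 and so to ease the climb slightly against the unsubstituted ring. The forecaster reasoned that the cost of the two lost bonds would be nearly balanced by the new H5-H3 bond and the new aromatic ring. It expected the link between the two rings to add a little extra stabilization in the product. The forecaster expected the two sides to end close to balance, tilted very slightly against the products.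

Energies are given in electronic energy at ωB97M-V/def2-TZVP//B3LYP-D3(BJ)/def2-SVP in the gas phase, unless something else is named, and a barrier is counted from the reactant at its lowest located minimum. For the saddle point, the calculation arrives at a barrier in electronic energy above the reactant at its lowest located minimum at ωB97M-V/def2-TZVP//B3LYP-D3(BJ)/def2-SVP in the gas phase that comes to 48.9 kcal/mol. Concerning the barrier, the blind forecast of 43.0 kcal/mol for the barrier in electronic energy above the reactant at its lowest located minimum at ωB97M-V/def2-TZVP//B3LYP-D3(BJ)/def2-SVP in the gas phase lies 5.9 kcal/mol under the calculated value.

The path also has a starting point of its own, and from there the count reaches a barrier in electronic energy above the minimum at the reactant end of the path at ωB97M-V/def2-TZVP//B3LYP-D3(BJ)/def2-SVP in the gas phase that comes to 48.9 kcal/mol.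

The same structures can be taken through other levels: the barrier in electronic energy above the reactant at its lowest located minimum in the gas phase, always with the saddle point and the minima on both sides as optimised at B3LYP-D3(BJ)/def2-SVP, comes to 45.4 kcal/mol at B3LYP-D3(BJ)/def2-SVP, 49.8 kcal/mol at B3LYP/6-31G(d), 48.0 kcal/mol at B3LYP-D3(BJ)/6-31G(d), 51.0 kcal/mol at ωB97X-D/6-311+G(d,p) and 48.9 kcal/mol at ωB97M-V/def2-TZVP. Each of these can also be read as a shift. First, set against B3LYP-D3(BJ)/def2-SVP, B3LYP/6-31G(d)//B3LYP-D3(BJ)/def2-SVP raises the barrier, counted from the reactant at its lowest located minimum, by 4.3 kcal/mol, both in electronic energy in the gas phase. Second, set against B3LYP-D3(BJ)/def2-SVP, B3LYP-D3(BJ)/6-31G(d)//B3LYP-D3(BJ)/def2-SVP raises the barrier, counted from the reactant at its lowest located minimum, by 2.5 kcal/mol, both in electronic energy in the gas phase. Third, set against B3LYP-D3(BJ)/def2-SVP, ωB97X-D/6-311+G(d,p)//B3LYP-D3(BJ)/def2-SVP raises the barrier, counted from the reactant at its lowest located minimum, by 5.6 kcal/mol, both in electronic energy in the gas phase.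

Continuum models of a surrounding solvent come last. Going from the gas phase to a conductor-like polarizable continuum model of acetonitrile at B3LYP-D3(BJ)/def2-SVP, in electronic energy, moves the barrier, counted from the reactant at its lowest located minimum, by 0.2 kcal/mol, which counts as about the same. Going from the gas phase to the SMD (solvation model based on density) continuum model of acetonitrile at B3LYP-D3(BJ)/def2-SVP, in electronic energy, moves the barrier, counted from the reactant at its lowest located minimum, by 0.0 kcal/mol, which counts as about the same. A second solvent was treated with the same two kinds of model. Going from the gas phase to a conductor-like polarizable continuum model of toluene at B3LYP-D3(BJ)/def2-SVP, in electronic energy, moves the barrier, counted from the reactant at its lowest located minimum, by 0.1 kcal/mol, which counts as about the same. Going from the gas phase to the SMD (solvation model based on density) continuum model of toluene at B3LYP-D3(BJ)/def2-SVP, in electronic energy, moves the barrier, counted from the reactant at its lowest located minimum, by 0.1 kcal/mol, which counts as about the same.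

There remains the place where the step leads. The path ends with a reaction energy of -2.7 kcal/mol in electronic energy between the minima at the two ends of the path at ωB97M-V/def2-TZVP//B3LYP-D3(BJ)/def2-SVP in the gas phase. The same pair of minima also shows a reaction energy of -6.1 kcal/mol in electronic energy between the minima at the two ends of the path at B3LYP-D3(BJ)/def2-SVP in the gas phase. The two sides also give a reaction energy of -1.4 kcal/mol in electronic energy between the separate, relaxed molecules of the two sides at ωB97M-V/def2-TZVP//B3LYP-D3(BJ)/def2-SVP in the gas phase. The blind forecast of 1.0 kcal/mol for the reaction energy in electronic energy between the separate, relaxed molecules of the two sides at ωB97M-V/def2-TZVP//B3LYP-D3(BJ)/def2-SVP in the gas phase lies 2.4 kcal/mol over the calculated value.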